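Methoxymethyl member: `COC[C@@H:4](C)[CH2:1][O:6][CH:2]=[O:8]>>COC[C:4](C)=[CH2:1].[O:6]=[CH:2][OH:8]`

Phenyl member: `C[C@H:4](c1ccccc1)[CH2:1][O:6][CH:2]=[O:8]>>C[C:4](c1ccccc1)=[CH2:1].[O:6]=[CH:2][OH:8]`

Taken from left to right as drawn, the one reaction is an ester pyrolysis (syn elimination of an acid from a carboxylic or carbonic ester) and so is the other.

The one change between the two structures: the methoxymethyl member has a methoxymethyl group on C4 where the phenyl member has a phenyl group. The atom-by-atom account is the same for both members. Left-hand side: one molecule, a formate ester. C4 bears H4 and is joined to C1, a methylene carbon bonded to O6. O6 is bonded to C2, the formyl carbon, which carries O8 as its double-bonded oxygen. Right-hand side: two separate molecules, an alkene with C4 and C1 as its double-bond carbons, and formic acid with the former H4 on O8. New on the right is H4-O8. Gone from the left are H4-C4 and C1-O6. C4-C1 rises to a double bond, O6-C2 rises to a double bond, and C2-O8 drops to a single bond. The changed group sits directly on C4, an atom whose bonds change, on both sides: on the left on the carbon that holds H4, on the right on an alkene carbon. The methoxymethyl group is attached there through its methylene carbon, with its oxygen one atom beyond; the phenyl group is attached through a ring carbon.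

Lower means further towards the negative; at 1.0 kcal/mol or less apart, two reaction energies are too close to call; the four numbers rest on the structures optimised at B3LYP-D3(BJ)/def2-SVP, on which the harmonic frequencies are computed at the same level; one definition serves both members: right-hand side less left-hand side, taken between the separate, relaxed molecules of the two sides; the four reaction energies are computed at B3LYP-D3(BJ)/def2-SVP for the gas phase; each free energy is that of ideal gases at 1 atm and 298.15 K; two product molecules have more free motion than the one reactant had, and only the free energy counts that gain of entropy.

In electronic energy, 19.9 kcal/mol is computed as the reaction energy of the methoxymethyl member, 16.5 kcal/mol as that of the phenyl member; the two differ by 3.4 kcal/mol, with the phenyl member the lower.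

The methoxymethyl member's reaction energy in free energy amounts to 3.7 kcal/mol, the phenyl member's to 2.3 kcal/mol: the phenyl member is lower in reaction energy by 1.4 kcal/mol.

The difference, the phenyl member's reaction energy less the methoxymethyl member's, is itself a reaction energy: that of a formal exchange, the phenyl member's reaction run forwards and the methoxymethyl member's run backwards.

The methoxymethyl member's reaction energy shifts by -16.2 kcal/mol between electronic energy and free energy; the phenyl member's shifts by -14.2 kcal/mol; with its sign, the difference is -3.4 kcal/mol before and -1.4 kcal/mol after the change, 2.0 kcal/mol apart.

For 156 pairs from 168 reactions of the class, one reaction energy shifts by 14.8 kcal/mol and a pair's difference by 0.5 kcal/mol (median sizes); in eight pairs out of ten the difference changes by 1.0 kcal/mol at most; of 87 pairs with a lower member in electronic energy, that member is still the lower in free energy in 72, the other one in none, and the call is too close in 15; that count includes this pair.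

If the pair is a new one of this class, estimate the difference in free energy by the one in electronic energy; eight times out of ten the two lie within 1.0 kcal/mol; of the 87 ranked pairs the ranking survives in 72; the 0.5 kcal/mol of a difference compares with 14.8 kcal/mol for a reaction energy on its own: at least double; whether the harmonic treatment is right in itself, these counts do not say.

This pair's own difference changes by 2.0 kcal/mol between the two settings, outside the rule's 1.0 kcal/mol; and the phenyl member keeps the lower reaction energy from electronic energy to free energy.

How often such an estimate holds was counted on some computed cases of the class; for further cases it may hold less often.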